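`O[CH3:4].N[NH:9][CH:2]=O`

Start with what sits at the reacting atoms as drawn: C4 is the carbon of methanol, carrying the hydroxyl group and three hydrogens, one of them H4; C2 is the formyl carbon of formylhydrazine, with a doubly bonded oxygen and one hydrogen, and it is bonded to N9; N9 carries one hydrogen and the terminal amino group. The reaction as drawn: `O[CH3:4].N[NH:9][CH:2]=O>>O=[CH:2][CH2:4]O.N[NH2:9]`. The steps classed with this one are steps that start from two molecules, taken from a public data set and computed anew; they share one pattern of bonds with it: a carbon-carbon bond forms, a hydrogen-nitrogen bond forms, a carbon-hydrogen bond breaks and a carbon-nitrogen bond breaks. In the steps of one class the same bonds change and the same ones share an atom; the members have at most 10 non-hydrogen atoms. Methanol and formylhydrazine are the two molecules that meet, both neutral as drawn. The step breaks C4-H4 and N9-C2, the bond from the formyl carbon to the hydrazine nitrogen. C4-C2 forms between the methanol carbon and the formyl carbon, and H4-N9 forms, with H4 landing on N9. These four bonds run through the atoms C4, H4, N9 and C2, and at the saddle point those reacting atoms form a ring of four atoms. New in the products: C2 now bears C4 in place of N9, giving glycolaldehyde, and N9 now bears the former H4 in place of C2, giving hydrazine. Barriers from the separated molecules, in electronic energy, in the gas phase, on geometries optimised at B3LYP-D3(BJ)/def2-SVP. The barrier of this step: 68.0 kcal/mol at B3LYP-D3(BJ)/def2-SVP; 73.3 kcal/mol at ωB97M-V/def2-TZVP; the move, +5.3 kcal/mol. Its class, 130 steps computed alike, has a median of +4.6 kcal/mol for that change, with eight of ten from +3.1 kcal/mol to +6.4 kcal/mol: this step lies inside that span. Take the barrier at B3LYP-D3(BJ)/def2-SVP of a next step computed alike and add the median of its class; the barrier at ωB97M-V/def2-TZVP should lie within 1.8 kcal/mol of that: of the steps counted, eight of ten or more bear that out. Taken as it is, this step's barrier at B3LYP-D3(BJ)/def2-SVP misses the one at ωB97M-V/def2-TZVP by 5.3 kcal/mol; the class's median added gives a sum of 72.6 kcal/mol, 0.7 kcal/mol away: within the allowance. This step belongs to the 130 steps counted.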